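What does "the barrier" of the step below mean, and how high is it?

In `COC(OC)C1(C)C[C:2](=[O+:7][O-:5])C1>>COC(OC)C1(C)C[C:2]2(C1)[O:7][O:5]2`, one bond has to be made, C2-O5, and none has to be broken outright, while C2-O7 drops to a single bond. The reactant holds a four-membered carbon ring with a methyl group and a dimethoxymethyl group on one ring carbon. The product keeps that ring and adds a three-membered ring of one carbon and two oxygens, spiro to it. O7 carries a formal positive charge and O5 a formal negative one; in the drawn product both charges are gone. The step drawn here, read from left to right, is a closure of a carbonyl oxide to a dioxirane.

Three things are open. How high is the saddle point above the reactant? How far does that figure move from one kind of energy to another? And how far does it move when other levels are applied to the same geometries?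

Unless the sentence names something else, read every energy as electronic energy at ωB97M-V/def2-TZVP on geometries from B3LYP-D3(BJ)/def2-SVP in the gas phase and every barrier as measured from the reactant at its lowest located minimum. For the bare electronic energy, the calculation finds an 18.4 kcal/mol barrier at ωB97M-V/def2-TZVP//B3LYP-D3(BJ)/def2-SVP in the gas phase, in electronic energy, above the reactant at its lowest located minimum. The next kind of energy brings in the zero-point term, and the step shows a 17.5 kcal/mol barrier at ωB97M-V/def2-TZVP//B3LYP-D3(BJ)/def2-SVP in the gas phase, in electronic energy with zero-point energy, above the reactant at its lowest located minimum. Enthalpy comes out as a 17.2 kcal/mol barrier at ωB97M-V/def2-TZVP//B3LYP-D3(BJ)/def2-SVP in the gas phase, in enthalpy, above the reactant at its lowest located minimum.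

The free energy of activation is the difference in Gibbs free energy between the transition state and the reactant, the quantity that enters the rate in transition state theory.

The harmonic treatment gives a 17.9 kcal/mol barrier at ωB97M-V/def2-TZVP//B3LYP-D3(BJ)/def2-SVP in the gas phase, in free energy (harmonic, 1 atm), above the reactant at its lowest located minimum. Under the other standard state, the same treatment gives a 17.9 kcal/mol barrier at ωB97M-V/def2-TZVP//B3LYP-D3(BJ)/def2-SVP in the gas phase, in free energy (harmonic, 1 M), above the reactant at its lowest located minimum. With the low modes handled separately, the step has a 17.8 kcal/mol barrier at ωB97M-V/def2-TZVP//B3LYP-D3(BJ)/def2-SVP in the gas phase, in free energy (low modes after Grimme, 1 atm), above the reactant at its lowest located minimum. The other standard state then gives a 17.8 kcal/mol barrier at ωB97M-V/def2-TZVP//B3LYP-D3(BJ)/def2-SVP in the gas phase, in free energy (low modes after Grimme, 1 M), above the reactant at its lowest located minimum.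

The level used for the geometries offers the same comparison of kinds, taken one kind at a time. At B3LYP-D3(BJ)/def2-SVP in the gas phase, electronic energy with zero-point energy in place of electronic energy moves the barrier, counted from the reactant at its lowest located minimum, by 0.9 kcal/mol: the two values count as about the same. For enthalpy, at B3LYP-D3(BJ)/def2-SVP in the gas phase, enthalpy in place of electronic energy lowers the barrier, counted from the reactant at its lowest located minimum, by 1.2 kcal/mol. Turning to the harmonic free energy, at B3LYP-D3(BJ)/def2-SVP in the gas phase, free energy (harmonic, 1 atm) in place of electronic energy moves the barrier, counted from the reactant at its lowest located minimum, by 0.5 kcal/mol: the two values count as about the same. With the low modes handled separately, at B3LYP-D3(BJ)/def2-SVP in the gas phase, free energy (low modes after Grimme, 1 atm) in place of electronic energy moves the barrier, counted from the reactant at its lowest located minimum, by 0.6 kcal/mol: the two values count as about the same.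

What remains is the electronic energy on one fixed set of structures, evaluated at several levels. On the geometries optimised at B3LYP-D3(BJ)/def2-SVP, the saddle point's and those of the minima on both sides, the barrier in electronic energy above the reactant at its lowest located minimum in the gas phase comes to 20.7 kcal/mol at B3LYP-D3(BJ)/def2-SVP, 20.3 kcal/mol at B3LYP-D3(BJ)/def2-TZVP, 20.8 kcal/mol at M06-2X/6-311+G(d,p), 20.6 kcal/mol at M06-2X/6-31G(d) and 18.4 kcal/mol at ωB97M-V/def2-TZVP. Each of the other levels can then be set beside the level of the geometries. Set against B3LYP-D3(BJ)/def2-SVP, B3LYP-D3(BJ)/def2-TZVP//B3LYP-D3(BJ)/def2-SVP moves the barrier, counted from the reactant at its lowest located minimum, by 0.4 kcal/mol: the two values count as about the same; both barriers are in electronic energy in the gas phase. Next, set against B3LYP-D3(BJ)/def2-SVP, M06-2X/6-311+G(d,p)//B3LYP-D3(BJ)/def2-SVP moves the barrier, counted from the reactant at its lowest located minimum, by 0.1 kcal/mol: the two values count as about the same; both barriers are in electronic energy in the gas phase. Finally, set against B3LYP-D3(BJ)/def2-SVP, M06-2X/6-31G(d)//B3LYP-D3(BJ)/def2-SVP moves the barrier, counted from the reactant at its lowest located minimum, by 0.1 kcal/mol: the two values count as about the same; both barriers are in electronic energy in the gas phase.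

Where does the step lead? The step has a -21.7 kcal/mol reaction energy at B3LYP-D3(BJ)/def2-SVP in the gas phase, in electronic energy, between the minima at the two ends of the path. It has a -25.3 kcal/mol reaction energy at ωB97M-V/def2-TZVP//B3LYP-D3(BJ)/def2-SVP in the gas phase, in electronic energy, between the minima at the two ends of the path.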